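`CO[C@@:4]12[CH:2]=[CH:7][C@@H:1]([C:3](=O)[O:11]1)[CH:10]=[C:8]2C(F)(F)F>>CO[c:4]1[cH:2][cH:7][cH:1][cH:10][c:8]1C(F)(F)F.O=[C:3]=[O:11]`

`O=[C:3]1[C@H:1]2[CH:7]=[CH:2][C@@:4](C(F)(F)F)([O:11]1)[C:8](C(F)(F)F)=[CH:10]2>>O=[C:3]=[O:11].FC(F)(F)[c:4]1[cH:2][cH:7][cH:1][cH:10][c:8]1C(F)(F)F`

The pair shown is made of two reactions of a single class: from left to right as drawn, a retro-Diels-Alder loss of carbon dioxide from the bicyclic adduct of a 2-pyrone and an alkyne each time.

The methoxy member and the trifluoromethyl member share one left-hand skeleton: a single bicyclic lactone whose bridgehead atoms, C1 and C4, are joined by three bridges. One bridge holds the double bond C7-C2, a second holds the double bond C10-C8, and the third is the lactone bridge through C3 and O11. Both carry a trifluoromethyl group on C8. On the right-hand side of each reaction stand two molecules: carbon dioxide, built from C3, O11 and the carbonyl oxygen, and a disubstituted benzene whose six ring atoms are C1, C7, C2, C4, C8 and C10. The two bonds that break are C1-C3 and C4-O11, and no bond joins atoms that were unbonded on the left. O11-C3 rises to a double bond. Within the new ring, C1-C7, C1-C10, C2-C4 and C4-C8 gain double-bond character, while C7-C2 and C10-C8 cease to be localised double bonds. The one group that changes is the group on C4: methoxy, bound through its oxygen, in the methoxy member, and trifluoromethyl in the trifluoromethyl member. On the left it sits on a bridgehead atom whose bonds change, the atom that holds O11. On the right it sits on the same atom, now a ring carbon between C2 and C8, so that the two substituents of the benzene stand on neighbouring ring carbons.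

A reaction energy is, for both members, the difference between the separate, relaxed molecules of the two sides, left-hand side subtracted from right-hand side; the four reaction energies are computed at B3LYP-D3(BJ)/def2-SVP for the gas phase; reactants and products keep the structures optimised at B3LYP-D3(BJ)/def2-SVP, where their harmonic frequencies are computed as well; lower means more negative or less positive, and a lower member is named only where the two differ by more than 1.0 kcal/mol; the conditions behind a free energy are an ideal gas at 1 atm for each molecule, and 298.15 K; one molecule ends as two in both reactions: translation and rotation are gained at the cost of vibration, a gain of entropy that the free energy counts and the electronic energy does not.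

In electronic energy, -47.8 kcal/mol is computed as the reaction energy of the methoxy member, -49.9 kcal/mol as that of the trifluoromethyl member; the difference comes to 2.1 kcal/mol, and the lower value belongs to the trifluoromethyl member.

The reaction energies in free energy are -60.6 kcal/mol (the methoxy member) and -62.3 kcal/mol (the trifluoromethyl member); the difference comes to 1.7 kcal/mol, and the lower value belongs to the trifluoromethyl member.

The trifluoromethyl member's reaction energy less the methoxy member's equals the energy of an exchange on paper, in which the trifluoromethyl member's reaction runs forwards and the methoxy member's backwards.

From electronic energy to free energy, -12.8 kcal/mol is the shift of the methoxy member's reaction energy and -12.4 kcal/mol that of the trifluoromethyl member's; the difference between the two changes by 0.4 kcal/mol, from -2.1 kcal/mol to -1.7 kcal/mol.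

For 326 pairs from 245 reactions of the class, the median sizes are 13.4 kcal/mol for the shift of a reaction energy and 0.4 kcal/mol for the change of a difference; in eight pairs out of ten the change stays at 0.8 kcal/mol or less; of 247 pairs with a lower member in electronic energy, that member is still the lower in free energy in 213, the other one in none, and the call is too close in 34; this pair was itself counted.

On a further pair from this class, take the difference as it stands in electronic energy and use that value in free energy: eight pairs out of ten stay within 0.8 kcal/mol; the lower member stays the lower in 213 of 247 pairs that can be ranked; single reaction energies are shifted at least twice as much, 13.4 kcal/mol against 0.4 kcal/mol in the median; what is measured is the change of the kind of energy, not the error of the harmonic treatment.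

Carried over unchanged, this pair's difference would be off by 0.4 kcal/mol, within the 0.8 kcal/mol allowed; the trifluoromethyl member stays the lower member, in electronic energy and in free energy.

How often such an estimate holds was counted on some computed cases of the class; for further cases it may hold less often.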